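What barrier does the calculation give for the step `O=[S:7]1(=O)[CH2:8][CH:2]=[CH:10][C:9](F)=[CH:6][CH2:1]1>>O=[S:7]=O.F/[C:9](=[CH:10]/[CH:2]=[CH2:8])[CH:6]=[CH2:1]`, and what allowance does a next step of its class call for? In the reactant `O=[S:7]1(=O)[CH2:8][CH:2]=[CH:10][C:9](F)=[CH:6][CH2:1]1`, the sulfur S7 carries two doubly bonded oxygens and is bonded to the methylene carbons C1 and C8. C1 is attached to the alkene carbon C6, and C8 to the alkene carbon C2. C6 is doubly bonded to C9, which bears the fluorine, and C2 is doubly bonded to C10. The step drawn here, read from left to right, is a cheletropic loss of sulfur dioxide from a 2,7-dihydrothiepine 1,1-dioxide to a hexa-1,3,5-triene whose middle double bond is cis along the chain. The reactant is a seven-membered ring of one sulfur and six carbons. Two bonds break, C8-S7 and C1-S7, and S7 departs with its two oxygens as sulfur dioxide, `O=S=O`. The ring is thereby opened to the triene `[CH2:8]=[CH:2]/[CH:10]=[C:9](/F)[CH:6]=[CH2:1]`. In it, C8-C2, C10-C9 and C6-C1 each rises to a double bond, while C2-C10 and C9-C6 each drops to a single bond. C1 and C8 now end the chain as terminal methylene carbons, and the fluorine on C9 stands on the middle double bond.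

On geometries from B3LYP-D3(BJ)/def2-SVP throughout: electronic energies in the gas phase, with barriers from the reactant at its lowest located minimum. From B3LYP-D3(BJ)/def2-SVP to B3LYP-D3(BJ)/def2-TZVP this step's barrier goes from 19.5 kcal/mol to 24.5 kcal/mol: by +5.0 kcal/mol. Its class, 109 steps computed alike, has a median of +4.9 kcal/mol for that change, with eight of ten from +4.3 kcal/mol to +5.3 kcal/mol: this step lies inside that span. Add the class's median to a barrier at B3LYP-D3(BJ)/def2-SVP: in eight of ten or more of these steps the sum lay within 0.6 kcal/mol of the barrier at B3LYP-D3(BJ)/def2-TZVP; on a next step of the class allow for as much. If nothing is added, this step's barrier at B3LYP-D3(BJ)/def2-SVP is 5.0 kcal/mol off the one at B3LYP-D3(BJ)/def2-TZVP; the class's median added gives a sum of 24.4 kcal/mol, 0.1 kcal/mol away: within the allowance. This step is one of the 109 steps counted. With the geometries unchanged, a better level, ωB97M-V/def2-TZVP, gives this step a barrier of 36.4 kcal/mol.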